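The azide `N#CC[N:5]=[N+:9]=[N-:4]` carries a cyanomethyl group on N5, while the other end of its three-nitrogen chain, N4, bears only the formal negative charge; the central N9 bears the formal positive charge. The alkyne `[CH:2]#[C:1][Si](C)(C)C` is unsymmetrical as well: C1 holds the trimethylsilyl group and C2 holds a hydrogen atom. In the labelled form the step is `N#CC[N:5]=[N+:9]=[N-:4].C[Si](C)(C)[C:1]#[CH:2]>>C[Si](C)(C)[c:1]1[n:4][n:9][n:5](CC#N)[cH:2]1`. Two bonds form, N5-C2 and N4-C1, and with them a ring closes. The product `C[Si](C)(C)c1cn(CC#N)nn1` is a five-membered ring of three nitrogen and two carbon atoms. In it the substituted nitrogen is joined to the carbon that has the hydrogen atom, and the unsubstituted end of the azide is joined to the silyl-bearing carbon. The cyano group and the three methyl groups on silicon are spectators as drawn: they stand outside the ring and keep all their bonds.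

The saddle point of this ring closure and the minima on both sides of it were optimised at B3LYP-D3(BJ)/def2-SVP in the gas phase; every other level named below is a single point on those geometries. How high is the barrier, and how does the number depend on the level that is named with it? For the energies, barriers are counted from the separated molecules; unless something else is named they are given in electronic energy, in the gas phase, at B3LYP-D3(BJ)/def2-SVP. The geometry's own level yields a barrier of 10.6 kcal/mol in electronic energy above the separated molecules at B3LYP-D3(BJ)/def2-SVP in the gas phase, and for the ring closure as a whole a reaction energy in electronic energy between the separate, relaxed molecules of the two sides at B3LYP-D3(BJ)/def2-SVP in the gas phase that comes to -68.5 kcal/mol.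

What part of this barrier belongs to the dispersion term? With the same basis set and the term left out, the single points on those geometries yield a barrier of 16.7 kcal/mol in electronic energy above the separated molecules at B3LYP/def2-SVP//B3LYP-D3(BJ)/def2-SVP in the gas phase; at B3LYP-D3(BJ)/def2-SVP, in electronic energy, the D3(BJ) dispersion term lowers the barrier, counted from the separated molecules, by 6.1 kcal/mol. The reaction energy is then a reaction energy in electronic energy between the separate, relaxed molecules of the two sides at B3LYP/def2-SVP//B3LYP-D3(BJ)/def2-SVP in the gas phase that comes to -62.5 kcal/mol.

Still with the dispersion term left out, what does the other double-zeta basis set give? The answer is a barrier of 16.0 kcal/mol in electronic energy above the separated molecules at B3LYP/6-31G(d)//B3LYP-D3(BJ)/def2-SVP in the gas phase, and going from B3LYP-D3(BJ)/def2-SVP to B3LYP/6-31G(d)//B3LYP-D3(BJ)/def2-SVP, in electronic energy in the gas phase, raises the barrier, counted from the separated molecules, by 5.4 kcal/mol.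

Next the dispersion term is kept and the basis set is exchanged for the triple-zeta one. The result is a barrier of 14.5 kcal/mol in electronic energy above the separated molecules at B3LYP-D3(BJ)/def2-TZVP//B3LYP-D3(BJ)/def2-SVP in the gas phase. Against the geometry's own level, going from B3LYP-D3(BJ)/def2-SVP to B3LYP-D3(BJ)/def2-TZVP//B3LYP-D3(BJ)/def2-SVP, in electronic energy in the gas phase, raises the barrier, counted from the separated molecules, by 3.9 kcal/mol. Beside this barrier stands a reaction energy in electronic energy between the separate, relaxed molecules of the two sides at B3LYP-D3(BJ)/def2-TZVP//B3LYP-D3(BJ)/def2-SVP in the gas phase that comes to -60.3 kcal/mol.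

The remaining level keeps the basis set of the optimisation and has its own dispersion correction in its name. Here the calculation finds a barrier of 15.0 kcal/mol in electronic energy above the separated molecules at ωB97X-D/def2-SVP//B3LYP-D3(BJ)/def2-SVP in the gas phase, with a reaction energy in electronic energy between the separate, relaxed molecules of the two sides at ωB97X-D/def2-SVP//B3LYP-D3(BJ)/def2-SVP in the gas phase that comes to -75.1 kcal/mol. As for the barrier, going from B3LYP-D3(BJ)/def2-SVP to ωB97X-D/def2-SVP//B3LYP-D3(BJ)/def2-SVP, in electronic energy in the gas phase, raises the barrier, counted from the separated molecules, by 4.5 kcal/mol.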